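`CCC/[C:9](C)=[S+:8]/[O-:3].c1cncc([C:4]#[CH:5])c1`

Two bonds have to be made, as C9-C4 and O3-C5 form, and none of the drawn bonds has to be broken outright: in the same step C9-S8 drops to a single bond and C4-C5 drops to a double bond. The atoms concerned lie in two molecules. One is `CCC/[C:9](C)=[S+:8]/[O-:3]`, in which C9 is doubly bonded to S8 and S8 in turn carries O3. The drawing places a formal positive charge on S8 and a formal negative charge on O3. C9 bears two alkyl groups and no hydrogen: a methyl group and a straight propyl chain. Across the double bond the propyl chain stands trans to O3, and the methyl group stands cis to it. The other molecule is `c1cncc([C:4]#[CH:5])c1`, a pyridine ring with a triple bond on one ring carbon, at the position separated from the ring nitrogen by one further carbon atom. C4 is the inner carbon of the triple bond, attached to the pyridine ring; C5 is its outer end and carries a single hydrogen. The pyridine nitrogen carries no label and stands outside the list of reacting atoms.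

The product is `CCC[C@:9]1(C)[S:8][O:3][CH:5]=[C:4]1c1cccnc1`, a five-membered ring that runs from C9 through S8, O3, C5 and C4 and back to C9. Sulfur and oxygen are neighbours in this ring, and neither carries a formal charge. C9 is a ring carbon with four substituents other than hydrogen: S8, C4, the methyl group and the propyl chain, and the drawing specifies one configuration at this centre. The pyridine ring sits on C4, the ring atom next to C9. C5, with its hydrogen, stands between C4 and O3.

This reaction's class has a card, which rests on 33 reactions of our own computing; each is, as drawn, a 1,3-dipolar cycloaddition of a sulfine (a thiocarbonyl oxide) to an alkyne, and has a path that joins its two ends; all of them are computed here along the path that bonds the substituted carbon of the alkyne to the carbon end of the dipole, and vary in the group trans to the oxygen on the thiocarbonyl S-oxide's methyl-bearing carbon and in the group on the triple bond. Energies are electronic energies at ωB97M-V/def2-TZVP//B3LYP-D3(BJ)/def2-SVP in the gas phase; a barrier counts from the separated molecules. From 17.0 kcal/mol to 23.7 kcal/mol run the middle eight tenths of the card's barriers; the median of all is 19.5 kcal/mol. Tried on its own members, each left out in turn, the median of the others misses the calculated barrier by 1.9 kcal/mol on the mean; 64% of these estimates lie within two kcal/mol. The card's estimate for this reaction, made without it, comes to 19.5 kcal/mol. Its calculated barrier is 23.8 kcal/mol. Among the card's barriers this one lies at the upper edge of the span that holds eight of ten. The estimate came out 4.3 kcal/mol too low, a miss larger than the card's mean error of 1.9 kcal/mol. At the saddle point, for C9-C4 the card's middle eight tenths run from 2.32 Å to 2.54 Å, the card's estimate is 2.41 Å, the calculated length 2.47 Å; for O3-C5 the card's middle eight tenths run from 1.90 Å to 2.04 Å, the card's estimate is 1.98 Å, the calculated length 1.90 Å. By how far its bonds have changed, this is an early transition state.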